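`Fc1c(F)c(F)c([C@@H:3]([CH3:9])[O:7][CH:6]=[O:4])c(F)c1F`

H9-O4 has to form, and H9-C9 and C3-O7 have to break, in this reaction: `Fc1c(F)c(F)c([C@@H:3]([CH3:9])[O:7][CH:6]=[O:4])c(F)c1F>>Fc1c(F)c(F)c([CH:3]=[CH2:9])c(F)c1F.[O:7]=[CH:6][OH:4]`. As drawn, from left to right, this step is an ester pyrolysis (syn elimination of an acid from a carboxylic or carbonic ester).

The reactant `[CH3:9][C@@H:3]([O:7][CH:6]=[O:4])c1c(F)c(F)c(F)c(F)c1F` is the formate ester of a secondary alcohol. C3 is the carbon that carries the ester oxygen O7, and it is a stereocentre as drawn: its four partners are O7, one hydrogen, the methyl carbon C9 and a benzene ring. That ring has six carbons, and fluorine stands on all five positions open to it, so two of the fluorines are ortho to C3. C9 is a plain methyl group with three hydrogens, and H9 is one of them. The formate part runs from O7 to C6, which bears one hydrogen, and on to O4, the carbonyl oxygen. C6 thus holds two oxygens, O7 by a single bond and O4 by a double bond.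

H9 passes from C9 to O4, the oxygen that is not joined to C3. At the saddle point the reacting atoms H9, O4, C6, O7, C3 and C9 form a ring of six atoms.

C9-C3 rises to a double bond, which gives the vinyl group of `[CH2:9]=[CH:3]c1c(F)c(F)c(F)c(F)c1F`: C3 now bears the fluorinated ring and one hydrogen, C9 two hydrogens, and C3 is no longer a stereocentre. O7-C6 rises to a double bond and C6-O4 drops to a single bond, which gives formic acid, `[O:7]=[CH:6][OH:4]`: O7 is now its carbonyl oxygen, and O4 its hydroxyl oxygen, carrying H9.

Both barriers are electronic energies in the gas phase, counted from the reactant at its lowest located minimum, on geometries from B3LYP-D3(BJ)/def2-SVP. 44.8 kcal/mol at B3LYP-D3(BJ)/def2-SVP, 51.3 kcal/mol at ωB97M-V/def2-TZVP: this step's barrier moves by +6.5 kcal/mol between the two. Of its class 95 steps are computed alike: for them that move has a median of +4.6 kcal/mol, and eight of ten lie between +3.4 kcal/mol and +6.2 kcal/mol: this step lies over the upper end of that span. A next step of this class computed alike: its barrier at B3LYP-D3(BJ)/def2-SVP plus the class's median, give or take 1.6 kcal/mol, is what to expect at ωB97M-V/def2-TZVP: it held in eight of ten or more of these steps. For this step the sum did not come within the allowance: 49.4 kcal/mol, 1.9 kcal/mol from its barrier at ωB97M-V/def2-TZVP; taken as it is, the barrier at B3LYP-D3(BJ)/def2-SVP misses that at ωB97M-V/def2-TZVP by 6.5 kcal/mol; this step is one of the 95 steps counted.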